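The left-hand structure, `N#Cc1cccc(-c2cccc[c:9]2[N+:4]#[C-:6])c1`, has two benzene rings joined by a single bond. One ring carries a cyano group, meta to the carbon of that link. The other ring carries the reacting group on C9. C9 has two ring neighbours: one holds the link to the cyano-bearing ring, and the other holds a hydrogen. The reacting group is N4 bound to C9, with C6 at the outer end. N4 is drawn with a formal plus charge and C6 with a formal minus charge. In the right-hand structure, `N#Cc1cccc(-c2cccc[c:9]2[C:6]#[N:4])c1`, C6 sits on C9 and N4 is the outer atom, and both atoms are drawn uncharged. The molecule then carries two cyano groups, one on each ring.

As drawn, from left to right, this step is a rearrangement of an isocyanide to a nitrile.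

Both drawings hold the same atoms, and no reagent appears in the arrow. Written out, they differ in one thing: which end of the two-atom group sits on the ring. Two bonds are at stake. C9-C6 forms and C9-N4 breaks. N4 and C6 stay joined to each other on both sides, so the group ends up turned end for end on C9.

For a chemist deciding what to do with this compound, the open points are plain. How high is the climb from the left-hand structure? How many stages does the path have? Do the two bonds at C9 change together or one after the other? Where along the way does the transition state lie?

Some bookkeeping comes before any figure. Barriers are counted from the minimum at the reactant end of the path; unless something else is named they are given in electronic energy, in the gas phase, at B3LYP-D3(BJ)/def2-SVP. Bond orders are Wiberg bond orders in the IAO basis.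

The atom to keep an eye on all along the path is C9: how close it stands to C6, and how close to N4. In the calculation, at 2% of the stretch of the path in which the bonds change the electronic energy at B3LYP-D3(BJ)/def2-SVP in the gas phase is 19.4 kcal/mol above the minimum at the reactant end of the path, with C9-C6 at 2.29 Å (bond order 0.05), C9-N4 at 1.43 Å (0.97).

Next comes the overall shape of the path. The path has a single stage.

Now to the two bonds at C9, and the question of their order. On the computed path, C9-C6 reaches half of its change at 53% of the stretch of the path in which the bonds change, and C9-N4 reaches half of its change at 57% of that stretch.

The top of the climb is the next place to look. The transition state comes at 63% of that stretch, and judged by how far the bond changes have come, the transition state is late. The step has a 42.1 kcal/mol barrier in electronic energy above the minimum at the reactant end of the path at B3LYP-D3(BJ)/def2-SVP in the gas phase. Right beside it stands a 37.1 kcal/mol barrier in electronic energy above the minimum at the reactant end of the path at ωB97M-V/def2-TZVP//B3LYP-D3(BJ)/def2-SVP in the gas phase.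

Beyond the top, the pair of distances at C9 is again what to read, along with the energy that goes with them. The calculation has it that at 97% of the stretch of the path in which the bonds change the electronic energy at B3LYP-D3(BJ)/def2-SVP in the gas phase is 21.9 kcal/mol above the minimum at the reactant end of the path, with C9-C6 at 1.49 Å (bond order 0.99), C9-N4 at 2.21 Å (0.05).

At 97% of that stretch the path is not yet at its end: the energy there lies 41.2 kcal/mol above the minimum at the product end of the path. The calculation gives a reaction energy of -19.3 kcal/mol in electronic energy between the minima at the two ends of the path at B3LYP-D3(BJ)/def2-SVP in the gas phase.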